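What has to happen to the atoms in `CC(C)(C)[C:3](=[CH2:6])[CH2:9][Se@@:2](C)=[O:5]>>CC(C)(C)[C:3]([CH2:6][O:5][Se:2]C)=[CH2:9]`, and what barrier does that step have?

The bond to be made is C6-O5, and the bond to be broken is C9-Se2. The step drawn here, read from left to right, is a [2,3]-sigmatropic rearrangement of an allylic sulfoxide or selenoxide (the Mislow-Evans type). Take the reactant as it is drawn. Se2 carries three groups: a methyl group, the oxygen O5 on a double bond, and the methylene carbon C9. The drawing gives Se2 a defined configuration. C9 is joined to C3, the inner carbon of the alkene, and C3 has a double bond to the terminal methylene C6 and a single bond to a tert-butyl group. The allyl unit therefore runs C9, C3, C6, with selenium on one end and an unsubstituted methylene on the other. Its one substituent stands on the middle carbon, C3, and the bond to that tert-butyl group stays as it is, as does the bond from selenium to its methyl group.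

Now the changes. O5 takes C6 as a new partner, and C9 gives up selenium. At the saddle point the reacting atoms Se2, O5, C6, C3 and C9 form a ring of five atoms. Se2-O5 drops to a single bond. C3-C9 rises to a double bond, and C6-C3 drops to a single bond. The product, `[CH2:9]=[C:3]([CH2:6][O:5][Se:2]C)C(C)(C)C`, has a new oxygen bridge: O5 links C6 to Se2, and selenium bears that oxygen and its methyl group. The terminal methylene of its alkene is C9.

The geometries come from B3LYP-D3(BJ)/def2-SVP; the barriers, electronic energies in the gas phase, count from the reactant at its lowest located minimum. The barrier of this step: 9.6 kcal/mol at B3LYP/def2-SVP; 9.2 kcal/mol at B3LYP-D3(BJ)/def2-SVP; the move, -0.4 kcal/mol. Its class, 99 steps computed alike, has a median of -0.8 kcal/mol for that change, with eight of ten from -1.5 kcal/mol to +0.1 kcal/mol: this step lies inside that span. In eight of ten or more of these steps the class's median, added to the barrier at B3LYP/def2-SVP, gave the barrier at B3LYP-D3(BJ)/def2-SVP to within 0.9 kcal/mol: on a next step of the class computed alike allow for that much. On this step itself 9.6 kcal/mol with the median added gives 8.8 kcal/mol, 0.4 kcal/mol from the 9.2 kcal/mol at B3LYP-D3(BJ)/def2-SVP: within that allowance; with nothing added the two barriers lie 0.4 kcal/mol apart; this step is itself among the 99 steps counted.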